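The forecaster thought of the three nitrogens in a row as the heart of the matter. The step as drawn runs `C/[N:9]=[N+:7](\C)[N-:3]c1ccc(F)cc1.FC(F)(F)[C:5]#[CH:6]>>C[N:9]1[N:7](C)[N:3](c2ccc(F)cc2)[CH:6]=[C:5]1C(F)(F)F`. The step drawn here, read from left to right, is a 1,3-dipolar cycloaddition of an azimine to an alkyne. Partner A is `C/[N:9]=[N+:7](\C)[N-:3]c1ccc(F)cc1`, which bears N3, N7 and N9, and partner B is `[CH:6]#[C:5]C(F)(F)F`, which bears C5 and C6.

Reading the drawing atom by atom, N3 carries the aryl ring and the formal negative charge. N7 carries a methyl group and the formal positive charge, and N9 carries the other methyl group. On the alkyne, C5 bears the trifluoromethyl group and C6 bears a hydrogen. N9-C5 and N3-C6 are the new bonds. They close a five-membered ring of N3, N7, N9, C5 and C6.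

The forecaster reasoned that N3 should be the nucleophilic end of the dipole, since it formally holds the negative charge. It argued that the trifluoromethyl group should make C6 the more electrophilic carbon of the alkyne. The forecaster concluded that N3-C6 should lead and be the shorter forming bond. It expected N9-C5, with its less nucleophilic methylated nitrogen and its more encumbered carbon, to lag and stay longer. The forecaster guessed a length for each of these bonds. It reasoned that a high-energy dipole and a strongly activated alkyne should give a low to moderate barrier, and it guessed a figure for that too. The forecaster inferred from the long forming bonds that the transition state should be early.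

Now for the structure that the calculation optimised. It has N9-C5 measuring 2.10 Å at the transition state. The forecast of 2.35 Å for N9-C5 came out 0.25 Å too long. Across the ring, the same structure has N3-C6 measuring 2.14 Å. The forecast of 2.15 Å for N3-C6 came out 0.01 Å too long, which counts as a hit.

The next question is how far the bonds have travelled by this point. For this purpose, by bond order is meant the Wiberg bond order in the IAO basis, by charge the IAO charge, at B3LYP-D3(BJ)/def2-SVP. The two new links carry a bond order of 0.36 for N9-C5 at the transition state and a bond order of 0.34 for N3-C6. The bonds of the nitrogen chain and the alkyne stand at a bond order of 1.30 for N9-N7, a bond order of 1.27 for N7-N3 and a bond order of 2.43 for C5-C6. On average the two forming bonds stand at 32% of their change in bond order. The blind forecast that the transition state would be early holds: the transition state is early.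

As for the course of the path, the path runs in one stage. The optimised structure shows a single imaginary frequency of 390i cm-1. Of the stretching of the two forming bonds in the imaginary mode, N9-C5 makes up 42%.

The orbitals of the two partners offer one further reading. The gap from the HOMO of partner A to the LUMO of partner B at B3LYP-D3(BJ)/def2-SVP, 5.1 eV, is smaller than the gap from the HOMO of partner B to the LUMO of partner A at B3LYP-D3(BJ)/def2-SVP, 7.4 eV.

That leaves the energies. Energies are given in electronic energy at ωB97X-D/def2-TZVP//B3LYP-D3(BJ)/def2-SVP in the gas phase, unless something else is named, and a barrier is counted from the complex of the two partners. The step as a whole comes with a reaction energy in electronic energy between the minima at the two ends of the path at ωB97X-D/def2-TZVP//B3LYP-D3(BJ)/def2-SVP in the gas phase that comes to -47.9 kcal/mol.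

One side question concerns a surrounding solvent. Going from the gas phase to the SMD (solvation model based on density) continuum model of acetonitrile at B3LYP-D3(BJ)/def2-SVP, in electronic energy, raises the barrier, counted from the separated molecules, by 1.9 kcal/mol. Going from the gas phase to the SMD (solvation model based on density) continuum model of toluene at B3LYP-D3(BJ)/def2-SVP, in electronic energy, moves the barrier, counted from the separated molecules, by 0.6 kcal/mol, which counts as about the same.

The last thing to read is the height of the climb from the complex, method by method. Keeping the structures of the saddle point and of the minima on both sides as B3LYP-D3(BJ)/def2-SVP gave them, the barrier in electronic energy above the complex of the two partners in the gas phase is 15.9 kcal/mol at B3LYP-D3(BJ)/def2-SVP, 17.9 kcal/mol at B3LYP/6-31G(d), 13.8 kcal/mol at PBE0-D3(BJ)/def2-SVP, 17.2 kcal/mol at ωB97M-V/def2-TZVP and 19.9 kcal/mol at ωB97X-D/def2-TZVP. The blind forecast of 12.0 kcal/mol for the barrier in electronic energy above the complex of the two partners at ωB97X-D/def2-TZVP//B3LYP-D3(BJ)/def2-SVP in the gas phase came out 7.9 kcal/mol too low.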